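A: Every bond stays in place across this step, and the start and the end share one drawing: `[CH2:3]1[c:7]2c(CCC1)c(c(=S)[nH:2][c:9]2-[n:1]1[c:5]([CH3:8])cc([n:4]1)C)C#N`.

B: I read a pyrazole ring with two methyl groups, joined through N1 to C9 of a pyridine-thione ring. That second ring carries a cyano group and has a saturated carbon ring fused to it.

A: Energies and coordinates rest on OrbMol v2, which is a neural network potential.

B: Which atoms flank the bond that turns?

A: Next to the axis, N4 is bare, C5 bears a methyl group, N2 bears a hydrogen and C7 belongs to a fused ring.

B: What kind of motion do we have here, then?

A: No bond forms or breaks: this is a turn around the bond between two aromatic rings, through the flat form.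

B: Which atoms have to get by each other on the way?

A: Going through the plane brings C5 past N2 and N4 past C7.

B: The drawing leaves the shape open. How far do the two rings turn at each point?

A: The twist about N1-C9 is about 55° at the start, 4° at the transition state and about 65° at the end. The torsion C5-N1-C9-C7 is 174° at the transition state.

B: Does the bond N1-C9 stretch along the way?

A: N1-C9 is 1.40 Å at the start, 1.41 Å at the saddle and 1.41 Å at the end.

B: And does the angle at N1 open?

A: The angle C5-N1-C9 goes from 128° at the start to 131° in the transition structure and to 127° at the end.

B: Which contacts are tightest once the rings lie in one plane?

A: On the edge where C5 faces N2, the closest contact at the transition state is H8···H2 at 1.87 Å. Where N4 passes C7, N4···H3 closes to 2.34 Å at the saddle point.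

B: How high does this passage climb, and from what zero?

A: Gas-phase electronic energy is meant, measured from the starting minimum. The path goes over a saddle point 6.7 kcal/mol above the start. The path started from one initial conformer.

B: Where does the path come down on the far side?

A: The end lies at 0.7 kcal/mol against the start, which counts as level.

B: What level of theory stands behind these energies?

A: The potential approximates ωB97M-V in def2-TZVPD.

B: Does this cover every way through the plane?

A: Only this passage was computed, not the one that brings C5 past C7.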